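The ring of atoms in which the bonds change comes out of this reaction: `CC(C)(C)/[CH:8]=[CH:5]/[CH2:2][O:1][C:3](C)=[CH2:9]>>CC(C)(C)[C@H:8]([CH2:9][C:3](C)=[O:1])[CH:5]=[CH2:2]`. Which atoms belong to it? At the saddle point the reacting atoms form a ring of six atoms, in the shape of a boat: C9, C3, O1, C2, C5 and C8, taken in that order around.

What do these six atoms look like in the reactant? `[CH2:9]=[C:3](C)[O:1][CH2:2]/[CH:5]=[CH:8]/C(C)(C)C` is an open chain linked through O1, which bears two carbons, C2 and C3. On one side, C3 carries a methyl group and a double bond to the methylene end C9. On the other side, C2 is a methylene carbon joined to C5, and C5 carries a double bond to C8. C8 bears the tert-butyl group and one hydrogen, and this double bond is drawn trans. The chain of six atoms thus has a carbon-carbon double bond at each end, with C9 and C8 as its terminal atoms.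

Which bonds have to change to reach the product? C9 and C8 share no bond in the reactant and are bonded in `[CH2:2]=[CH:5][C@@H:8]([CH2:9][C:3](C)=[O:1])C(C)(C)C`: C9-C8 forms. O1 keeps C3 alone in the product: O1-C2 breaks. C3-O1 rises to a double bond, and C9-C3 drops to a single bond. C2-C5 rises to a double bond, and C5-C8 drops to a single bond. That makes one bond formed, one broken and four changing their order.

What does the product look like? It is a ketone: C3 bears O1 by a double bond, the methyl group it started with, and C9. C9 is now a methylene link between C3 and C8. C2 is the methylene end of a vinyl group on C8. C8 bears four different groups, namely hydrogen, the tert-butyl group, C9 and C5, and it is a stereocentre in the product.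

Energies are electronic, at B3LYP-D3(BJ)/def2-SVP; the barrier is counted from the minimum at the reactant end of the path; each number in a solvent rests on single points at the gas-phase geometries and is set against the gas phase; 0.5 kcal/mol or less counts as about the same. The calculation finds a barrier of 29.5 kcal/mol in the gas phase for this step.

In the conductor-like model acetonitrile lowers the barrier by 1.8 kcal/mol and toluene lowers it by 1.0 kcal/mol. In SMD acetonitrile lowers the barrier by 1.1 kcal/mol and toluene lowers it by 0.4 kcal/mol: the second counts as about the same as in the gas phase. The two continuum models part most for acetonitrile: SMD gives a barrier 0.7 kcal/mol higher than the conductor-like model.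

By charge is meant the IAO charge. The labelled atoms as drawn are O1, C2, C3, C5, C8 and C9; at them C9-C8 forms, O1-C2 breaks, C3-O1 and C2-C5 rise to double bonds, and C9-C3 and C5-C8 drop to single bonds. The labelled atoms bear 0.17 e more charge, whatever its sign, at the transition state than at the reactant end of the path. Take 100 steps computed alike whose labelled atoms bear over 0.10 e more charge, signs aside, at the transition state: acetonitrile in the conductor-like model lowers the barrier in 64 of them, leaves it about the same in 20 and raises it in 16; this step is among the 64 with the lower barrier; in SMD acetonitrile lowers this step's barrier.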